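How high is the barrier of this step, and what does its transition state look like: `CC[C:9](=[O:7])/[CH:5]=[C:1](/C)[O:4][C:6](=O)c1ccccc1Cl>>CC/[C:9]([O:7][C:6](=O)c1ccccc1Cl)=[CH:5]/[C:1](C)=[O:4]`?

On seeing these structures, the forecaster reasoned that the two ends of the dicarbonyl differed only by a methyl group against an ethyl group. The forecaster concluded that reactant and product should lie almost level in energy, and that the transition state should sit at the midpoint of the transfer.

As drawn, from left to right, this step is a 1,5-shift of an acyl group between the two oxygens of an enol ester of a 1,3-dicarbonyl compound.

Now read the drawing with me, atom by atom. In the reactant, the acyl carbon C6 carries a chlorophenyl ring and is bound to O4. O4 sits on C1, which also bears the methyl group. C5 links C1 to C9, and C9 bears the ethyl group and the carbonyl oxygen O7. Two bonds are marked for change at the acyl carbon: O7-C6 forms and O4-C6 breaks. Along the chain, C1-O4 rises to a double bond and C9-C5 rises to a double bond. O7-C9 drops to a single bond, and C5-C1 drops to a single bond.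

With those atoms in view, the forecaster pictured a cyclic arrangement in which C6 would be bound to both oxygens at once. It reasoned that C6 would behave as in any acyl substitution, with O7 attacking the carbonyl carbon and O4 released as the conjugated system relaxed. The forecaster expected both partial bonds to be long, each well stretched from a normal ester carbon-oxygen bond. It expected O4-C6 to be marginally longer than O7-C6, since O7 would be attacking a carbon still largely bound to O4, but this reasoning was mistaken, as that would make O4-C6 the shorter bond. The forecaster judged that the chlorophenyl ring should stabilise the developing tetrahedral character at C6 and should lower the barrier relative to a simple alkyl acyl group. The forecaster assumed that the ethyl and methyl groups would be spectators. From all this it reasoned its way to a single figure for the barrier.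

Now to the calculation, beginning with the geometry around the acyl carbon. For the departing oxygen, the optimised structures have an O4-C6 distance of 1.38 Å at the reactant end of the path and an O4-C6 distance of 1.67 Å at the transition state. The forecast of 1.92 Å for O4-C6 came out 0.25 Å too long. On the side of the incoming oxygen, the path holds an O7-C6 distance of 1.37 Å at the product end of the path and an O7-C6 distance of 1.67 Å at the transition state. The forecast of 1.88 Å for O7-C6 came out 0.21 Å too long. Set side by side, O7-C6 at the transition state, 1.67 Å, and O4-C6, 1.67 Å, are about the same.

Next, the electrons. The charges are IAO charges and the bond orders are of Wiberg's kind, in the IAO basis, at B3LYP-D3(BJ)/def2-SVP. The saddle point carries an O7-C6 bond order of 0.54 at the transition state and an O4-C6 bond order of 0.54. Along the carbon chain, the same structure has a C9-C5 bond order of 1.36 and a C5-C1 bond order of 1.36. The two oxygens on that chain are joined to it with a C1-O4 bond order of 1.38 and an O7-C9 bond order of 1.38.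

Charges are best read in pairs, the same atom at two points. One pair is O7 with a charge of -0.43 e at the reactant end of the path and O7 with a charge of -0.36 e at the transition state. The second oxygen gives O4 with a charge of -0.31 e at the reactant end of the path and O4 with a charge of -0.36 e at the transition state. For the acyl carbon, the pair is C6 with a charge of 0.53 e at the reactant end of the path and C6 with a charge of 0.54 e at the transition state.

How far has each bond come? O7-C6 has made 54% of its change in bond order, and O4-C6 has made 46% of its change in bond order. The two forming and breaking bonds have made 50% of their change in bond order on average. The blind forecast that the transition state would be central holds: this is a central transition state. The path has a single stage.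

That leaves the energies. Unless something else is named, an energy here is an electronic energy at ωB97M-V/def2-TZVP on geometries from B3LYP-D3(BJ)/def2-SVP in the gas phase, and a barrier is counted from the reactant at its lowest located minimum. The step as drawn comes with a reaction energy in electronic energy between the separate, relaxed molecules of the two sides at ωB97M-V/def2-TZVP//B3LYP-D3(BJ)/def2-SVP in the gas phase that comes to 0.4 kcal/mol. For the climb to the transition state, the calculation arrives at a barrier of 12.6 kcal/mol in electronic energy above the reactant at its lowest located minimum at ωB97M-V/def2-TZVP//B3LYP-D3(BJ)/def2-SVP in the gas phase. The blind forecast of 28.0 kcal/mol for the barrier in electronic energy above the reactant at its lowest located minimum at ωB97M-V/def2-TZVP//B3LYP-D3(BJ)/def2-SVP in the gas phase came out 15.4 kcal/mol too high.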